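Across the step every bond stays in place, and the end form carries the drawing of the starting form. The step, each time, is a rotation around the bond linking two aromatic rings, through the flat form. The examples here each hold such a bond between ring atoms, with substituted positions on both flanks, and those flanking atoms meet in pairs as the rings pass through a common plane. Both energies and geometries were computed with a neural network potential, OrbMol v2. For each molecule the account names the axis, the flanking atoms and the pairs that meet on the way over, and only then turns to energy.

Compound P, `c1(O)[cH:1][c:2](-[c:3]2[c:7](c(O)c(c[c:6]2[OH:5])-c2ccccc2)[O:9]C)[c:4](cc1)O`, joins a pair of benzene rings through C3-C2. The ring of C3 also carries a phenyl group and a further hydroxy group, and the ring of C2 holds a further hydroxy group on the carbon next to C1. Of the four atoms beside the axis of compound P, C7 bears a methoxy group, C6 bears a hydroxy group, C4 bears a hydroxy group and C1 bears a hydrogen. Going through the plane brings C7 of compound P past C1 and C6 past C4. In the first minimum the twist about C3-C2 of compound P is about 55°, at the saddle point 2°, in the second minimum about 60°. Where C7 of compound P passes C1, the nearest approach is O9···H1 at 1.88 Å. A turn about C6-O5 of compound P comes with the motion.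

Compound Q, `C1N([CH2:11][c:16]2[n:13](-[c:17]3[c:12](OC)ccc[cH:14]3)[cH:10]cc2)CCN(C)C1`, joins the nitrogen N13 of a pyrrole ring to C17 of a benzene ring. A piperazine ring with a methyl group on its far nitrogen hangs from the pyrrole through a single carbon. Of the four atoms beside the axis of compound Q, C10 bears a hydrogen, C16 bears a methylene carbon, C14 bears a hydrogen and C12 bears a methoxy group. Going through the plane brings C16 of compound Q past C14 and C10 past C12. The angle between the two ring planes of compound Q moves from about 75° through 2° at the transition state to about 75°. On the edge where C16 of compound Q faces C14, the closest contact at the saddle point is H11···H14 at 1.91 Å.

Compound R, `[cH:21]1cc(c[c:18]([c:22]1-[c:20]1[c:19](cs[cH:25]1)-[c:23]1cc(OC)c(c(OC)c1)OC)OC)OC`, links C20 of a thiophene ring to C22 of a dimethoxyphenyl ring. The sulfur lies across the thiophene ring from C20, and the group on C19 is a trimethoxyphenyl ring. Next to the axis of compound R, C25 bears a hydrogen, C19 bears an aryl ring, C21 bears a hydrogen and C18 bears a methoxy group. In the flat form of compound R C19 lines up with C21, and C25 with C18. The twist about C20-C22 of compound R is about 55° in the first minimum, 0° in the transition structure and about 55° in the second minimum. Where C19 of compound R passes C21, the nearest approach is C23···H21 at 2.21 Å. A turn about C19-C23 of compound R comes with the motion.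

Across the series the flanking sets include hydrogen, hydroxy, methoxy, methylene and aryl groups. How do the barriers of these molecules rank, given those flanking sets? Barriers start from the starting form, as gas-phase electronic energy. The energy profiles contain a climb of 6.2 kcal/mol to the saddle point for compound R and a 12.1 kcal/mol barrier for compound Q. The remaining profile contains a climb of 19.0 kcal/mol to the saddle point for compound P. Each barrier comes from one starting conformer only. The step of compound P ends 4.3 kcal/mol above its start. The potential approximates ωB97M-V/def2-TZVPD. Counted from the start, the final form of compound Q is 1.6 kcal/mol higher. A single way over the top was computed for each molecule, and others may exist. End minus start of compound R comes to 0.0 kcal/mol, and the two count as level. Ranked by rising barrier: compound R, compound Q, compound P. Compound R carries a thiophene ring at its axis, compound Q a pyrrole ring and compound P a second benzene ring. The molecules differ in more than the groups next to the axis.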